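`Cc1ccc([N:6]=[N+:7]=[N-:2])cc1.COC(=O)C[C:3]#[CH:8]`

The bonds you have to make are N6-C3 and N2-C8, in `Cc1ccc([N:6]=[N+:7]=[N-:2])cc1.COC(=O)C[C:3]#[CH:8]>>COC(=O)C[c:3]1[n:6](-c2ccc(C)cc2)[n:7][n:2][cH:8]1`. Which bond is drawn as breaking? None. As drawn, from left to right, this step is a 1,3-dipolar cycloaddition of an azide to an alkyne.

Now read the atoms. N6 carries the aryl ring, N7 stands in the middle of the azide, and N2 is its terminal nitrogen. C3 and C8 are the two alkyne carbons: C3 carries the methylene with the ester group, and C8 carries a hydrogen. The product is drawn with a five-membered ring of three nitrogens and two carbons.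

The saddle point and the minima on both sides were optimised at B3LYP-D3(BJ)/def2-SVP, and every other level is a single point on those geometries. Two questions are open. How high is the barrier at each level? And how far apart do the levels put it?

The setting, unless another is named: electronic energy, B3LYP-D3(BJ)/def2-SVP, the gas phase, with a barrier measured from the separated molecules. Which number do you start from? The geometry's own level yields a barrier of 10.2 kcal/mol at B3LYP-D3(BJ)/def2-SVP in the gas phase, in electronic energy, above the separated molecules. Next comes a barrier of 19.2 kcal/mol at B3LYP/6-31G(d)//B3LYP-D3(BJ)/def2-SVP in the gas phase, in electronic energy, above the separated molecules. The third entry is a barrier of 14.5 kcal/mol at ωB97X-D/def2-SVP//B3LYP-D3(BJ)/def2-SVP in the gas phase, in electronic energy, above the separated molecules.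

What about the two ends of the step? Again you begin with the geometry's own level, which yields a -73.5 kcal/mol reaction energy at B3LYP-D3(BJ)/def2-SVP in the gas phase, in electronic energy, between the separate, relaxed molecules of the two sides. The second entry is a -68.1 kcal/mol reaction energy at B3LYP/6-31G(d)//B3LYP-D3(BJ)/def2-SVP in the gas phase, in electronic energy, between the separate, relaxed molecules of the two sides. For the third, you get a -80.2 kcal/mol reaction energy at ωB97X-D/def2-SVP//B3LYP-D3(BJ)/def2-SVP in the gas phase, in electronic energy, between the separate, relaxed molecules of the two sides.

Now return to the barrier and set each single point against the geometry's own level, in the order you have just met them. From B3LYP-D3(BJ)/def2-SVP to B3LYP/6-31G(d)//B3LYP-D3(BJ)/def2-SVP the barrier, counted from the separated molecules, rises by 9.0 kcal/mol; both barriers are in electronic energy in the gas phase. For the remaining level, from B3LYP-D3(BJ)/def2-SVP to ωB97X-D/def2-SVP//B3LYP-D3(BJ)/def2-SVP the barrier, counted from the separated molecules, rises by 4.3 kcal/mol; both barriers are in electronic energy in the gas phase. Outside that comparison, ωB97M-V/def2-TZVP, which benchmarks usually find more accurate, gives this step a barrier of 16.7 kcal/mol and a reaction energy of -73.4 kcal/mol on the same geometries.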